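I start at the reactant end, with the structures as drawn. The step is `C[N+:5](=[CH2:4])[N-:3]C(=O)C(F)(F)F.C/[CH:1]=[CH:8]\C=O>>C[N:5]1[CH2:4][C@@H:1](C)[C@@H:8](C=O)[N:3]1C(=O)C(F)(F)F`.

The step drawn here, read from left to right, is a 1,3-dipolar cycloaddition of an azomethine imine to an alkene.

I take the labelled dipole apart. C4 is a methylene carbon, double-bonded to N5. N5 carries the positive charge and a methyl group. It is the middle atom of the dipole. N3 is bonded to N5, carries the negative charge and bears the trifluoroacetyl group. Now the alkene. C1 bears a methyl group, C8 bears the formyl group, and the two are joined by a double bond. At this end of the path the drawing has no bond between C4 and C1, and none between N3 and C8.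

Next, the right-hand side. The product has a five-membered ring. Going round it, I meet N5, C4, C1, C8, N3, and then N5 again. Two bonds form: C4-C1 and N3-C8. C4-N5 drops to a single bond. C1-C8 drops to a single bond. The methyl group stays on C1, the formyl group stays on C8, and the trifluoroacetyl group stays on N3.

I pin down the shape too. The transition state I follow is exo, with formyl as the reference group. It is also s-cis: the carbonyl group on C8 has its oxygen on the same side of its bond to C8 as the double bond C1-C8.

Now I fix my terms. For the energies, here the level is B3LYP-D3(BJ)/def2-SVP in the gas phase, energies are told in electronic energy and a barrier is measured from the complex of the two partners, save where something else is named. For the bonds, the bond orders are of Wiberg's kind, in the IAO basis.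

I watch C4 and C1, and N3 and C8. 3% into the stretch of the path in which the bonds change, the electronic energy at B3LYP-D3(BJ)/def2-SVP in the gas phase stands at 5.5 kcal/mol above the complex of the two partners; C4-C1 is 2.70 Å long (bond order 0.07), N3-C8 is 2.67 Å long (0.04).

Where does the transition state lie? The transition state comes at 36% of the stretch of the path in which the bonds change.

How high is that point? The calculation gives a barrier of 11.7 kcal/mol above the complex of the two partners, in electronic energy at B3LYP-D3(BJ)/def2-SVP in the gas phase. Beside it stands a barrier of 16.6 kcal/mol above the complex of the two partners, in electronic energy at ωB97M-V/def2-TZVP//B3LYP-D3(BJ)/def2-SVP in the gas phase.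

How far have the bond changes come there? Judged by how far the bond changes have come at the transition state, 33% on average (under 40% early, over 60% late), the transition state is early; the per cent of the stretch says where it lies on the way, which is another measure.

Which new bond has come further at that point? C4-C1 is further along than N3-C8 at the transition state.

Do the two new bonds change together or one after the other? Along the path N3-C8 lags behind C4-C1. The path runs in one stage.

I go on down the path and return to C4-C1 and N3-C8. 76% into the stretch of the path in which the bonds change, the electronic energy at B3LYP-D3(BJ)/def2-SVP in the gas phase stands at 2.1 kcal/mol below the complex of the two partners; C4-C1 is 1.58 Å long (bond order 0.91), N3-C8 is 1.99 Å long (0.59).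

At 76% of that stretch the path is not yet at its end: the energy there lies 26.4 kcal/mol above the minimum at the product end of the path. For the whole step, the calculation has a -28.5 kcal/mol reaction energy between the minima at the two ends of the path, in electronic energy at B3LYP-D3(BJ)/def2-SVP in the gas phase.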